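`CC(C)(C=O)[C:1]#[CH:7].C[S:6][OH:2]>>CC(C)(C=O)[C:1](=[CH2:7])[S@@:6](C)=[O:2]`

`CC(C)(c1cccc(Cl)c1)[C:1]#[CH:7].C[S:6][OH:2]>>CC(C)(c1cccc(Cl)c1)[C:1](=[CH2:7])[S@@:6](C)=[O:2]`

As drawn, from left to right, either reaction is a syn addition of a sulfenic acid to an alkyne over five centres, giving the vinyl sulfoxide.

The single change between the two structures is one group on the alkyne: the formyl member carries a formyl group where the 3-chlorophenyl member carries a 3-chlorophenyl group, a benzene ring with chlorine meta to its point of attachment. Everything else in the two alkynes is the same. Each is a terminal alkyne in which C7 bears a hydrogen and C1 is bonded to a quaternary carbon that also holds two methyl groups. The changed group stands on that quaternary carbon. It is attached to the atom next to C1, and this atom neither gains nor loses a bond.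

The partner in both reactions is one and the same sulfenic acid, in which S6 bears a methyl group and is bonded to O2, and O2 carries H2. Two bonds form, C7-H2 and C1-S6, and one breaks, O2-H2. C7-C1 is drawn triple in the alkyne and double in the product. S6 and O2 stay bonded to each other, and their bond is drawn double in the product.

Each product is a vinyl sulfoxide. C1 holds the sulfinyl sulfur S6 and the quaternary carbon, and C7 has become a methylene end. The formyl group and the 3-chlorophenyl group stand in the products as they stood in the alkynes.

A barrier means, for both members, the height above the separated molecules; the numbers compared are barriers at B3LYP-D3(BJ)/def2-SVP in the gas phase; gaps of 1.0 kcal/mol or less are left uncalled; one set of geometries, from B3LYP-D3(BJ)/def2-SVP, serves both kinds of energy, and the harmonic frequencies come from there too; for the free energies every molecule counts as an ideal gas at 1 atm and 298.15 K; from two separated molecules a barrier in free energy also counts the free motion that is lost when the two move as one at the saddle point, which the electronic energy leaves out.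

The barriers in electronic energy are 6.2 kcal/mol for the formyl member and 3.2 kcal/mol for the 3-chlorophenyl member; between the two lies a gap of 3.0 kcal/mol, the 3-chlorophenyl member being the lower.

For the formyl member the barrier in free energy is 17.3 kcal/mol, for the 3-chlorophenyl member it is 15.8 kcal/mol; the 3-chlorophenyl member's is the lower by 1.5 kcal/mol.

From electronic energy to free energy the formyl member's barrier moves by +11.1 kcal/mol and the 3-chlorophenyl member's by +12.6 kcal/mol; the gap, the 3-chlorophenyl member's barrier less the formyl member's, goes from -3.0 kcal/mol to -1.5 kcal/mol: a move of 1.5 kcal/mol.

Over 274 counted pairs, made of 197 reactions of this class, a gap moves by 0.3 kcal/mol in the median where a barrier moves by 10.3 kcal/mol (sizes alone), and by 0.7 kcal/mol or less in eight pairs of ten; the order that is called in electronic energy, in 119 pairs, stands in free energy in 101, is turned round in none and is too close to call in 18; this pair is among those counted.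

Turning to a further pair of the class, take the gap in electronic energy as the estimate of the gap in free energy, usually to within 0.7 kcal/mol; the barriers themselves move at least twice as far: 10.3 kcal/mol in the median against 0.3 kcal/mol; these numbers leave aside how near the harmonic treatment comes to the truth.

This pair's own move of the gap, 1.5 kcal/mol, lies beyond the 0.7 kcal/mol that covers eight cases of ten; the pair's order holds: the 3-chlorophenyl member has the lower barrier in electronic energy and in free energy.

How often such an estimate holds was counted on some computed cases of the class; for further cases it may hold less often.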